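In `C[N:7]=[N+:5]=[N-:9].NC(=O)[CH:6]=[CH2:3]>>C[N:7]1[N:5]=[N:9][C@H:6](C(N)=O)[CH2:3]1`, the bonds to be made are N7-C3 and N9-C6, and none has to be broken outright. As drawn, from left to right, this step is a 1,3-dipolar cycloaddition of an azide to an alkene.

One reactant, `C[N:7]=[N+:5]=[N-:9]`, is methyl azide: a chain of three nitrogen atoms, N7, N5 and N9, with a methyl group on N7. As drawn, N7 is double-bonded to N5, and N5 is double-bonded to N9. N5 carries a formal positive charge and N9 a formal negative charge. The other reactant, `[CH2:3]=[CH:6]C(N)=O`, is acrylamide. Its C6 and C3 are joined by a double bond. C3 is a methylene end with two hydrogens, while C6 bears one hydrogen and the primary amide group, whose nitrogen carries two hydrogens. The amide group has no bond among those that change, and neither reactant contains a ring.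

The new bond N7-C3 joins the methyl-bearing nitrogen of the azide to the methylene end of the alkene. The new bond N9-C6 joins the terminal nitrogen to the carbon that bears the amide group. N7-N5 drops to a single bond, and C3-C6 drops to a single bond. The link between N5 and N9 is drawn as a double bond in the azide and in the product alike.

The product, `C[N:7]1[CH2:3][C@@H:6](C(N)=O)[N:9]=[N:5]1`, contains a new ring of five atoms, in which C3 stands between N7 and C6. The formal charges are gone, and C6 is now a stereocentre, drawn with one configuration.

Gas phase, electronic energies, barriers from the separated molecules; the geometries come from B3LYP-D3(BJ)/def2-SVP. At B3LYP-D3(BJ)/def2-SVP this step's barrier is 9.0 kcal/mol, at B3LYP-D3(BJ)/def2-TZVP 12.7 kcal/mol: a move by +3.7 kcal/mol. Over 443 steps of the class, computed alike, that change has a median of +4.2 kcal/mol; its middle eight tenths run from +3.4 kcal/mol to +5.3 kcal/mol: this step lies inside that span. Add the class's median to a barrier at B3LYP-D3(BJ)/def2-SVP: in eight of ten or more of these steps the sum lay within 1.1 kcal/mol of the barrier at B3LYP-D3(BJ)/def2-TZVP; on a next step of the class allow for as much. Held against this step: the sum, 13.2 kcal/mol, lies 0.5 kcal/mol from the barrier at B3LYP-D3(BJ)/def2-TZVP, 12.7 kcal/mol: inside the allowance.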